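Start with what the forecaster could see: the structures, the bonds that change, the level, the medium and what was asked. What it could not see was any number from the calculation, neither an energy nor a length. So put yourself in that seat, with only the drawing in front of you.

The step on the board is `C1CC1[N+:4](=[CH2:2])[O-:5].FC(F)C[C:8]#[CH:9]>>FC(F)C[C:8]1=[CH:9][O:5][N:4](C2CC2)[CH2:2]1`. The step drawn here, read from left to right, is a 1,3-dipolar cycloaddition of a nitrone to an alkyne. Partner A is `[CH2:2]=[N+:4]([O-:5])C1CC1`, which bears C2, N4 and O5, and partner B is `[CH:9]#[C:8]CC(F)F`, which bears C8 and C9.

What can you read off the drawing? In partner A, N4 carries the cyclopropyl group and is bonded to C2, a methylene end, and to O5. In partner B, C9 is the terminal carbon and C8 carries the difluoroethyl chain. What has to happen? C2 bonds to C8, O5 bonds to C9, and those two new bonds close a five-membered ring. You can count it yourself: C2, N4, O5, C9, C8. C2-N4 drops to a single bond, and C8-C9, a triple bond on the left, is drawn as a ring double bond on the right.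

Now follow the forecaster's reasoning. How high should the climb be? The forecaster reasoned that a triple bond would be a poorer partner than a double bond, since its terminus would have to bend. It expected a barrier above that of a comparable addition to an alkene. The forecaster judged that oxygen on the terminal carbon C9 would be the less usual orientation and that this would add to the barrier.

And the two forming bonds? The forecaster mistook C2 for the more nucleophilic end of the dipole, which in a nitrone is the oxygen. It expected C2-C8 to be shorter than O5-C9 at the transition state. It pictured a central saddle point.

Now to the calculation, and to its ground rules. The level is ωB97M-V/def2-TZVP//B3LYP-D3(BJ)/def2-SVP in the gas phase, the energies are given in free energy (low modes after Grimme, 1 M) and a barrier is counted from the complex of the two partners, unless something else is named. What does the path look like? The path runs in one stage.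

How high is the climb? Take it across the methods. Keeping the structures of the saddle point and of the minima on both sides as B3LYP-D3(BJ)/def2-SVP gave them, the barrier in free energy (low modes after Grimme, 1 M) above the complex of the two partners in the gas phase is 18.6 kcal/mol at B3LYP-D3(BJ)/def2-SVP, 20.3 kcal/mol at B3LYP/6-31G(d), 18.3 kcal/mol at B3LYP-D3(BJ)/6-31G(d), 22.2 kcal/mol at M06-2X/6-311+G(d,p) and 22.0 kcal/mol at ωB97M-V/def2-TZVP. The blind forecast of 27.0 kcal/mol for the barrier in free energy (low modes after Grimme, 1 M) above the complex of the two partners at ωB97M-V/def2-TZVP//B3LYP-D3(BJ)/def2-SVP in the gas phase proved 5.0 kcal/mol too high.

And the two ends of the path? Between them lies a -36.8 kcal/mol reaction energy between the minima at the two ends of the path, in free energy (low modes after Grimme, 1 M) at ωB97M-V/def2-TZVP//B3LYP-D3(BJ)/def2-SVP in the gas phase. Where does the energy go at the top of the climb? The electronic distortion energy of partner B at B3LYP-D3(BJ)/def2-SVP in the gas phase, 11.7 kcal/mol, is smaller than that of partner A, 12.8 kcal/mol. Set against it is an electronic interaction energy of -16.3 kcal/mol between the two distorted partners at the transition state at B3LYP-D3(BJ)/def2-SVP in the gas phase.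

Now the forming bonds themselves. Take the carbon-carbon bond: the optimised structure has C2-C8 at 2.14 Å at the transition state. The forecast of 2.20 Å for C2-C8 proved 0.06 Å too long, which counts as a hit. Turn to the carbon-oxygen bond: the structure has O5-C9 at 2.11 Å. The forecast of 2.30 Å for O5-C9 proved 0.19 Å too long.

Lengths are one measure, and bond orders are another. The charges are IAO charges and the bond orders are of Wiberg's kind, in the IAO basis, at B3LYP-D3(BJ)/def2-SVP. What do the bonds already present in the partners look like at the top? You find C2-N4 with a bond order of 1.38 at the transition state, C8-C9 with a bond order of 2.47 and N4-O5 with a bond order of 1.23.

How far have the new bonds come? C2-C8 has covered 37% of the way to its product bond order, and O5-C9 has covered 30% of the way to its product bond order. The two forming bonds have made 33% of their change in bond order on average, with a synchronicity of 0.90 at the transition state. The blind forecast that the transition state would be central does not hold: the saddle point is early.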